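What are the frontier orbital energies of the two molecules in `[CH:9]#[N+:1][CH2-:6].COc1ccc([C:7]#[CH:5])cc1>>COc1ccc([C:7]2=[CH:5][CH2:6][N:1]=[CH:9]2)cc1`? Partner A is `[CH:9]#[N+:1][CH2-:6]`, which bears N1, C6 and C9, and partner B is `[CH:5]#[C:7]c1ccc(OC)cc1`, which bears C5 and C7. Partner A brings the HOMO of partner A at -5.8 eV at B3LYP-D3(BJ)/def2-SVP and the LUMO of partner A at -0.5 eV at B3LYP-D3(BJ)/def2-SVP. Partner B brings the HOMO of partner B at -6.0 eV at B3LYP-D3(BJ)/def2-SVP and the LUMO of partner B at -0.7 eV at B3LYP-D3(BJ)/def2-SVP. Which pairing of an occupied orbital with an empty one lies closer? The gap from the HOMO of partner B to the LUMO of partner A at B3LYP-D3(BJ)/def2-SVP, 5.5 eV, is larger than the gap from the HOMO of partner A to the LUMO of partner B at B3LYP-D3(BJ)/def2-SVP, 5.0 eV. The step drawn here, read from left to right, is a 1,3-dipolar cycloaddition of a nitrile ylide to an alkyne.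

Now to the drawn structures. In partner A, N1 stands between C9 and C6, with a triple bond to C9; C9 carries one hydrogen and C6 is a methylene end. In partner B, C7 and C5 share the triple bond; C7 carries the methoxyphenyl group and C5 one hydrogen. Two bonds form, C9-C7 and C6-C5. The product holds a five-membered ring.

The drawing leaves several matters open. How long are the two new bonds at the saddle point, how far has each come, and what does it cost to get there? The optimised structure has lengths of 2.50 Å for C9-C7 and 2.43 Å for C6-C5 at the transition state. The path ends with a C9-C7 distance of 1.48 Å at the product end of the path and a C6-C5 distance of 1.50 Å. Is this structure a genuine saddle point? It has a single imaginary frequency of 405i cm-1. Bond orders are Wiberg bond orders in the IAO basis and charges are IAO charges, at B3LYP-D3(BJ)/def2-SVP. How much bonding exists at that point? The bond order of C9-C7 at the transition state, 0.19, and that of C6-C5, 0.22, are about the same. The two forming bonds have made 20% of their change in bond order on average at the transition state. This is an early transition state. And what has happened to C7-C5, the bond drawn triple in partner B? The saddle point has a C7-C5 bond order of 2.59 at the transition state. Do the bonds change in separate stages along the path? Along the path the bonds change in one stage.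

What does it cost to bend each partner into shape, and what comes back from their contact? Unless something else is named, an energy here is a free energy (harmonic, 1 atm) at ωB97M-V/def2-TZVP on geometries from B3LYP-D3(BJ)/def2-SVP in the gas phase and a barrier is counted from the complex of the two partners. The 10.0 kcal/mol of electronic energy to distort partner A, the 7.9 kcal/mol of electronic energy to distort partner B and the electronic interaction energy of -9.9 kcal/mol between them add up to the barrier of 8.0 kcal/mol in electronic energy above the separated molecules at B3LYP-D3(BJ)/def2-SVP in the gas phase. How high is the barrier from the complex? The calculation gives a barrier of 17.5 kcal/mol at ωB97M-V/def2-TZVP//B3LYP-D3(BJ)/def2-SVP in the gas phase, in free energy (harmonic, 1 atm), above the complex of the two partners. And where does the step end? The path closes with a reaction energy of -80.2 kcal/mol at ωB97M-V/def2-TZVP//B3LYP-D3(BJ)/def2-SVP in the gas phase, in free energy (harmonic, 1 atm), between the minima at the two ends of the path.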